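`CC[C:5]1=[C:7](C(C)(C)C)[O:9][C:4](=[O:10])[C:6]1=[O:2]`

What sits on the atoms that react here? Start at C5: it carries an ethyl group. Its neighbour C7 carries a tert-butyl group, and C5-C7 is drawn as the carbon-carbon double bond of the ring. The reaction as drawn runs `CC[C:5]1=[C:7](C(C)(C)C)[O:9][C:4](=[O:10])[C:6]1=[O:2]>>CC[C:5]([C:7](C(C)(C)C)=[O:9])=[C:6]=[O:2].[C-:4]#[O+:10]`. The step drawn here, read from left to right, is a loss of carbon monoxide from a furan-2,3-dione to an alpha-oxoketene.

What does the reactant look like? It is a ring of five atoms: C4, C5, C6, C7 and the ring oxygen O9. Walk round it and you meet C7, then O9, then C4, then C6, then C5, which closes the ring back onto C7. C4 bears the carbonyl oxygen O10, and C6 bears the carbonyl oxygen O2. The two carbonyl carbons are neighbours, joined by C4-C6. None of the five ring atoms carries a hydrogen.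

Which bonds must break? Two: O9-C4 and C4-C6, the two bonds that tie C4 into the ring. C4 leaves with O10 as carbon monoxide, and C4-O10, drawn double in the ring, is drawn triple in that molecule.

What is new in the other product? The ring is gone and you have an open chain. O9-C7 rises to a double bond, C5-C7 drops to a single bond, and C6-O2 is drawn double on both sides of the arrow. C6-C5 rises to a double bond, which gives the ketene unit running from C5 through C6 to O2. C5 bears the ethyl group and the ketone carbon C7, and C7 keeps its tert-butyl group.

Electronic energies in the gas phase, barriers from the reactant at its lowest located minimum; both levels on geometries from B3LYP-D3(BJ)/def2-SVP. At B3LYP/def2-SVP this step's barrier is 36.5 kcal/mol, at B3LYP-D3(BJ)/def2-SVP 35.5 kcal/mol: a move by -1.0 kcal/mol. In its class, 219 steps computed alike, the same change comes to -0.5 kcal/mol in the median and to between -1.0 kcal/mol and -0.2 kcal/mol in eight of ten: this step lies at the lower edge of that span. The class's median move, -0.5 kcal/mol, is small: what counts on a next step of this class computed alike is the allowance: the barrier at B3LYP/def2-SVP with the median added came within 0.5 kcal/mol of the barrier at B3LYP-D3(BJ)/def2-SVP in eight of ten or more of these steps. This step's own sum, 36.0 kcal/mol, misses its barrier at B3LYP-D3(BJ)/def2-SVP by 0.5 kcal/mol: within the allowance.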